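`O=C(C(F)(F)F)[C:5]#[N+:8][S-:4].CC/[CH:7]=[CH:3]/C=O`

A trifluoroacetyl group sits on C5, an ethyl group on C7 and a formyl group on C3 in the reaction `O=C(C(F)(F)F)[C:5]#[N+:8][S-:4].CC/[CH:7]=[CH:3]/C=O>>CC[C@H:7]1[C:5](C(=O)C(F)(F)F)=[N:8][S:4][C@@H:3]1C=O`. The step drawn here, read from left to right, is a 1,3-dipolar cycloaddition of a nitrile sulfide to an alkene.

The nitrile sulfide `O=C(C(F)(F)F)[C:5]#[N+:8][S-:4]` holds the chain C5, N8, S4. C5 carries no hydrogen: its one substituent is the carbonyl carbon of the trifluoroacetyl group, whose other neighbour is a carbon with three fluorine atoms. C5 is triply bonded to N8. N8 bears a formal positive charge, and S4, at the end of the chain, bears a formal negative charge and has N8 as its sole neighbour. The alkene `CC/[CH:7]=[CH:3]/C=O` is an unsaturated aldehyde. Its double bond runs between C7 and C3, and each of these carbons carries one hydrogen. The ethyl group is attached at C7. The formyl carbon is attached directly at C3, and the carbonyl group of the aldehyde thus stands next to the double bond.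

The two molecules join end to end. C5-C7 forms and S4-C3 forms, two new bonds in the same step. C5-N8 drops to a double bond, and C7-C3 drops to a single bond. The nitrogen-sulfur bond is a single bond on both sides of the arrow, and the two carbonyl groups are drawn unchanged. The formal charges on N8 and S4 are gone in the product `CC[C@H:7]1[C:5](C(=O)C(F)(F)F)=[N:8][S:4][C@@H:3]1C=O`, a ring of five atoms: C7, C5, N8, S4 and C3, in that order around it. In this ring C5 keeps the trifluoroacetyl group and is bonded to C7. C7 keeps the ethyl group and one hydrogen. C3 keeps the formyl group and one hydrogen, and is bonded to S4. C7 and C3 are drawn as stereocentres. The carbon with the ethyl group thus ends beside the carbon with the trifluoroacetyl group, and the carbon with the formyl group ends beside sulfur.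

The drawn ends give the connectivity and the formal charges of the step. A path followed from the saddle point down to both ends adds what lies between them: how far C5-C7 and S4-C3 have come at the saddle point.

Energies are electronic, at B3LYP-D3(BJ)/def2-SVP in the gas phase, counted from the complex of the two partners; how far a bond has come means the share made of its change in Wiberg bond order between the path's two ends. This step's barrier is 8.5 kcal/mol and its reaction energy -36.5 kcal/mol. At the saddle point C5-C7 measures 2.22 Å (bond order 0.26) and S4-C3 measures 2.96 Å (bond order 0.15). On the mean the two forming bonds have come 21% of their way at the saddle point; the 410 steps of its class computed alike show a median of 27%, eight of ten between 22% and 32%: this step lies at the lower edge of that span, within a point of its end. Up to a reaction energy of -33.6 kcal/mol, their median, these steps make up the more downhill half, with saddle points at a median of 26%; the other half at 29%: in this class the bonds have come less far at the saddle points of the more downhill steps; this step is of the more downhill half. Its class beside two others computed alike, in the order of their median reaction energies; each gives that median and the median of how far the bonds have come at the saddle points: this step's own class, 410 steps: -33.6 kcal/mol, 27%; 45 steps of the kind a 1,3-dipolar cycloaddition of an azimine to an alkene: -26.9 kcal/mol, 39%; 42 steps of the kind a Chugaev elimination: +2.6 kcal/mol, 45%. Eight of ten or more of the steps of this step's class keep within 5 points of its median; allow for as much on a next step of the class; less far the more downhill that next step is. For steps much like this one the more reliable ωB97M-V/def2-TZVP puts the reaction energy about 11 kcal/mol lower than B3LYP-D3(BJ)/def2-SVP does, which would make it about -48 kcal/mol for this step. At ωB97M-V/def2-TZVP the median reaction energy for this step's class would be about -44 kcal/mol in place of -33.6 kcal/mol.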